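`CC(C)(C)C[C@@:7]1([N:5](C)C)[N:8]=[N:2]1`

In this case the groups on the reacting carbon C7 can be read directly from the drawing: a dimethylamino group, attached through N5, and a neopentyl chain, attached through its methylene carbon and ending in a tert-butyl group. The two ring nitrogens N8 and N2 carry no substituent and no hydrogen. The step is drawn as `CC(C)(C)C[C@@:7]1([N:5](C)C)[N:8]=[N:2]1>>CC(C)(C)C[C:7][N:5](C)C.[N:8]#[N:2]`. The step drawn here, read from left to right, is a loss of dinitrogen from a diazirine to a carbene.

The left side holds a single molecule, `C[N:5](C)[C:7]1(CC(C)(C)C)[N:8]=[N:2]1`, whose ring has three members, one carbon and two nitrogens. The right side holds two molecules. One is the carbene `C[N:5](C)[C:7]CC(C)(C)C`, in which C7 is drawn with two bonds where the reactant has four. No formal charge is drawn on any atom of either side. The other molecule is dinitrogen, `[N:8]#[N:2]`, made up of N8 and N2. Two bonds break, C7-N8 and C7-N2, and each of them joins the carbon to one of the ring nitrogens. Between atoms that stand unbonded in the reactant, the drawing shows no new bond. The N8-N2 bond is drawn double in the ring and triple in dinitrogen.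

Both reaction energies are differences between the separate, relaxed molecules of the two sides, product side less reactant side; the level is B3LYP-D3(BJ)/def2-SVP in the gas phase, for geometries and harmonic frequencies too; in this class one molecule becomes two. In electronic energy the reaction energy is -15.5 kcal/mol, with zero-point energy -18.9 kcal/mol: this step's correction comes to -3.4 kcal/mol. Every vibration keeps some energy even at absolute zero, its zero-point energy; where one molecule splits, some of its vibrations turn into translation and rotation of the two parts, which takes from the product side's zero-point energy. Over 8,144 computed steps of every class in which one molecule becomes two (up to 24 non-hydrogen atoms), the corrections centre on a median of -3.8 kcal/mol, with four in five between -5.0 kcal/mol and -2.4 kcal/mol; without a class to go by, the estimate is the electronic reaction energy less 3.8 kcal/mol, give or take 1.4 kcal/mol. In this class by itself 107 steps are counted: a median correction of -4.1 kcal/mol, with four in five from -4.4 kcal/mol to -3.2 kcal/mol; this step lies inside that range. The finer rule puts the reaction energy with zero-point energy of a further step of the class at its electronic reaction energy less 4.1 kcal/mol, margin 0.9 kcal/mol (how far that range reaches from its median); neither margin says how accurate a reaction energy is at this level: each measures the spread of the correction. Worked on this step, the rule by the count of molecules gives -19.3 kcal/mol; computed: -18.9 kcal/mol; 0.4 kcal/mol apart, inside the count's margin of 1.4 kcal/mol. Worked with the class's median, -15.5 kcal/mol less 4.1 kcal/mol comes to -19.6 kcal/mol, 0.7 kcal/mol from the computed -18.9 kcal/mol, inside the class's margin of 0.9 kcal/mol; the nearer estimate is the coarser one. With the geometries unchanged, a better level, ωB97M-V/def2-TZVP, gives this step an electronic reaction energy of -22.0 kcal/mol.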